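Bonds first, read off `c1coc([C@@:7]23[CH:5]=[CH:1][C@@H:11]([CH:10]=[CH:9]2)[CH2:4][CH2:2]3)c1>>c1coc(-[c:7]2[cH:5][cH:1][cH:11][cH:10][cH:9]2)c1.[CH2:4]=[CH2:2]`: C7-C2 and C11-C4 break, and no new link joins atoms that were apart.

The step drawn here, read from left to right, is a retro-Diels-Alder loss of an alkene from a bicyclooctadiene to an arene.

The left side is one molecule, `c1coc([C@:7]23[CH:9]=[CH:10][C@H:11]([CH:1]=[CH:5]2)[CH2:4][CH2:2]3)c1`, a bicyclic framework with C7 and C11 as its two bridgeheads and three two-carbon bridges running between them. Two of those bridges are drawn with double bonds, C5-C1 and C10-C9. The third bridge is saturated and consists of two methylene carbons, C4 and C2, with C2 on C7 and C4 on C11. C7 is a quaternary carbon bearing a furan ring, attached through the ring carbon next to the oxygen. C11 bears a hydrogen. Each bridgehead is the site of exactly one of the two breaking bonds.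

The right side is two molecules: `[cH:11]1[cH:1][cH:5][c:7](-c2ccco2)[cH:9][cH:10]1`, a furan carrying a phenyl ring, and ethene, `[CH2:4]=[CH2:2]`. C4-C2 rises to a double bond, and this pair of carbons makes up the ethene. The six atoms C7, C5, C1, C11, C10 and C9 make up the phenyl ring. C7-C5, C7-C9, C1-C11 and C11-C10 gain double-bond character. C5-C1 and C10-C9, drawn double in the reactant, are ring bonds of the arene in the product, drawn alike with the other four.

Both reaction energies are taken between the separate, relaxed molecules of the two sides, the reactant side's energy being taken off the product side's; in this class one molecule becomes two; a single level serves throughout, B3LYP-D3(BJ)/def2-SVP in the gas phase, for geometries and harmonic frequencies too. This step's reaction energy is -8.6 kcal/mol in electronic energy and -12.6 kcal/mol with zero-point energy: a correction of -4.0 kcal/mol. Zero-point energy is what vibrations hold even at absolute zero; where one molecule splits, some of its vibrations turn into translation and rotation of the two parts, which takes from the product side's zero-point energy. Whatever the class, over 8,144 computed steps in which one molecule becomes two, the largest with 24 non-hydrogen atoms, the median correction is -3.8 kcal/mol, four in five from -5.0 kcal/mol to -2.4 kcal/mol; where no class is known, take 3.8 kcal/mol off the electronic reaction energy and keep a margin of 1.4 kcal/mol. The 149 steps counted for this class have their median correction at -4.4 kcal/mol, and four in five of the corrections lie between -4.9 kcal/mol and -3.6 kcal/mol; the step told here stands inside that range. The reaction energy with zero-point energy of a further step of this class is estimated by its electronic reaction energy less 4.4 kcal/mol, the margin being 0.8 kcal/mol (how far that range reaches from its median); a margin here is on the correction alone, not on the reaction energy's own accuracy. For this step the coarser estimate is -12.4 kcal/mol, the computed value -12.6 kcal/mol: 0.2 kcal/mol away, inside the coarser rule's margin of 1.4 kcal/mol. With the class known, -8.6 kcal/mol less 4.4 kcal/mol comes to -13.0 kcal/mol, which leaves 0.4 kcal/mol to the computed -12.6 kcal/mol, inside the class's margin of 0.8 kcal/mol; the nearer estimate is the coarser one.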